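Here is today's case, as drawn: `FC(F)(F)[C:3]#[N+:9][O-:4].[CH2:7]=[S:2]>>FC(F)(F)[C:3]1=[N:9][O:4][CH2:7][S:2]1`. What sits on the reacting atoms? Take the left-hand molecule. C3 carries a trifluoromethyl group, so three fluorine atoms stand on the carbon next to C3. C3 has a triple bond to N9, and N9 has a single bond to O4. N9 bears a formal plus charge, O4 bears a formal minus charge, and O4 carries nothing beyond N9. Now the right-hand molecule. What does it carry at its reacting atoms? Hydrogen and nothing else: C7 is a methylene end with two hydrogen atoms, it is double-bonded to S2, and S2 carries no other group. The one substituent on the reacting atoms of either molecule is therefore the trifluoromethyl group on C3.

The step drawn here, read from left to right, is a 1,3-dipolar cycloaddition of a nitrile oxide to a thiocarbonyl group.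

Now let us go through the bonds. Which atoms find each other? Read it off the product, and walk round its ring: C3, N9, O4, C7, S2 and back to C3, five atoms in all. Two bonds are new. C3-S2 forms, joining the nitrile carbon to sulfur. O4-C7 forms, joining oxygen to the methylene carbon. So the carbon end of the three-atom chain goes to sulfur, and the oxygen end goes to carbon. What gives way to make room for them? C3-N9 drops to a double bond, and S2-C7 drops to a single bond. Does any bond break? Every pair of atoms bonded on the left is still bonded on the right, so none breaks. The formal charges on N9 and O4 are gone, and the product is drawn neutral. C3 keeps its trifluoromethyl group, and C7 keeps its two hydrogen atoms, now with O4 and S2 as its other neighbours. At the saddle point, the reacting atoms form a ring of five atoms: C3, N9, O4, C7 and S2.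

Energies are electronic, at B3LYP-D3(BJ)/def2-SVP in the gas phase, counted from the complex of the two partners; how far a bond has come means the share made of its change in Wiberg bond order between the path's two ends. 4.1 kcal/mol up to the saddle point, -41.6 kcal/mol from end to end of the path. At the saddle point C3-S2 measures 2.47 Å (bond order 0.25) and O4-C7 measures 2.40 Å (bond order 0.21). The 64 steps of its class, computed alike, have a median of 23% for how far the two forming bonds have come at the saddle point, and eight of ten lie between 18% and 24%; here it is 22% on the mean: this step lies inside that span. These steps split at their median reaction energy, -35.4 kcal/mol: the more downhill half has its saddle points at a median of 20%, the other half at 24%: in this class the bonds have come less far at the saddle points of the more downhill steps; this step is of the more downhill half. Beside two other classes computed alike, from the most downhill on, each with its median reaction energy and the median of how far the bonds have come at its saddle points: this step's class, 64 steps: -35.4 kcal/mol, 23%; a Wolff rearrangement, 103 steps: -23.2 kcal/mol, 40%; a 1,3-borotropic shift of an allylboron compound, 135 steps: +4.5 kcal/mol, 54%. On a next step of this step's class allow for 5 points to either side of the class's median: eight of ten or more of its steps lie within that; less far the more downhill that next step is. On the same geometries the more reliable ωB97M-V/def2-TZVP gives this step a reaction energy of -51.2 kcal/mol. At ωB97M-V/def2-TZVP the median reaction energy for this step's class would be about -45 kcal/mol in place of -35.4 kcal/mol. At ωB97M-V/def2-TZVP the median reaction energy for the Wolff rearrangement would be about -33 kcal/mol in place of -23.2 kcal/mol.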